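Start with the groups around the reacting atoms in this reaction: `C1COC([C:5]([CH:6]=[CH2:2])=[N+:8]=[N-:4])O1>>C1COC([C:5]2=[CH:6][CH2:2][N:4]=[N:8]2)O1`. As drawn, from left to right, this step is a 1,5-electrocyclisation of a vinyldiazo compound to a 3H-pyrazole.

What sits on C5? You find three groups there: a vinyl group, a diazo group and a dioxolane ring, attached through the ring carbon that stands between its two oxygens. That ring has five atoms, two of them oxygen. None of its bonds is among those that change as drawn.

Now follow the vinyl group outward. From C5 you reach C6, which bears one hydrogen, and then C2, a methylene end with two hydrogens. The double bond of this group is C2-C6.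

And the diazo group? From C5 you reach N8, the central nitrogen with a formal positive charge, and then N4, the terminal nitrogen with a formal negative charge. So you are looking at an open chain of five atoms, C2, C6, C5, N8 and N4, with a carbon at one end and a nitrogen at the other.

What has to change to join those two ends? C2-N4 forms, and it is the one bond that forms; no bond breaks. C2-C6 and C5-N8 drop to single bonds, and C6-C5 rises to a double bond.

What is new in the product? It has a second ring of five atoms, three carbons and two nitrogens. C2 now bears N4 beside its two hydrogens, C5 keeps the dioxolane ring, and the two nitrogens stand side by side in the new ring, joined by a double bond and free of formal charges.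

Gas phase, electronic energies, barriers from the reactant at its lowest located minimum; the geometries come from B3LYP-D3(BJ)/def2-SVP. This step's barrier reads 26.5 kcal/mol at B3LYP/def2-SVP and 26.6 kcal/mol at B3LYP-D3(BJ)/def2-SVP, a move by +0.1 kcal/mol. In its class, 54 steps computed alike, the same change comes to -0.3 kcal/mol in the median and to between -0.7 kcal/mol and -0.1 kcal/mol in eight of ten: this step lies over the upper end of that span. The class's median move, -0.3 kcal/mol, is small: what counts on a next step of this class computed alike is the allowance: the barrier at B3LYP/def2-SVP with the median added came within 0.4 kcal/mol of the barrier at B3LYP-D3(BJ)/def2-SVP in eight of ten or more of these steps. For this step the sum is 26.2 kcal/mol and the barrier at B3LYP-D3(BJ)/def2-SVP 26.6 kcal/mol: 0.4 kcal/mol apart, within the allowance.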